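`Fc1ccc([C:5]#[N+:2][CH-:9]/[CH:8]=[CH:6]\[CH3:10])cc1`

Two bonds define this case, H10-C5 and H10-C10, in the reaction `Fc1ccc([C:5]#[N+:2][CH-:9]/[CH:8]=[CH:6]\[CH3:10])cc1>>Fc1ccc(/[CH:5]=[N:2]/[CH:9]=[CH:8]\[CH:6]=[CH2:10])cc1`. H10-C5 forms and H10-C10 breaks. As drawn, from left to right, this step is a [1,6] shift of hydrogen from a methyl group, cis to the dipole on the far carbon of the vinyl group, to the nitrile carbon of a C-vinyl nitrile ylide, giving a 2-azatriene.

Reading the drawing atom by atom, C5 carries the fluorophenyl ring, the formal positive charge stands on N2, and the formal negative charge stands on C9. C10 is a methyl carbon bonded to C6, and H10 is one of its hydrogens. The product carries no formal charge, and the former H10 now sits on C5. Along the chain, C10-C6 rises to a double bond, C8-C9 rises to a double bond, C6-C8 drops to a single bond, and N2-C5 drops from a triple to a double bond.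

The saddle point of this step and the minima on both sides were optimised at B3LYP-D3(BJ)/def2-SVP in the gas phase; each other level here is a single point on those geometries. How high is the barrier to this transfer of H10? How far does that number differ from level to level, and what does each level give for the whole step? Unless the sentence names something else, read every energy as electronic energy at B3LYP-D3(BJ)/def2-SVP in the gas phase and every barrier as measured from the reactant at its lowest located minimum.

Begin with what each single-point level does to the barrier. Set against B3LYP-D3(BJ)/def2-SVP, M06-2X/def2-TZVP//B3LYP-D3(BJ)/def2-SVP raises the barrier, counted from the reactant at its lowest located minimum, by 3.5 kcal/mol; both barriers are in electronic energy in the gas phase. The second single-point level is taken in the same way. Set against B3LYP-D3(BJ)/def2-SVP, PBE0-D3(BJ)/def2-SVP//B3LYP-D3(BJ)/def2-SVP lowers the barrier, counted from the reactant at its lowest located minimum, by 1.5 kcal/mol; both barriers are in electronic energy in the gas phase.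

Now the barriers themselves, in the same order of levels, with the geometry's own level in front. On the geometries optimised at B3LYP-D3(BJ)/def2-SVP, the saddle point's and those of the minima on both sides, the barrier in electronic energy above the reactant at its lowest located minimum in the gas phase comes to 10.5 kcal/mol at B3LYP-D3(BJ)/def2-SVP, 14.0 kcal/mol at M06-2X/def2-TZVP and 9.0 kcal/mol at PBE0-D3(BJ)/def2-SVP.

What remains is the energy of the whole step, from the reactant with H10 on C10 to the product with the former H10 on C5. The calculation assigns the step a reaction energy that comes to -27.6 kcal/mol in electronic energy between the reactant and the product, each at its lowest located minimum at B3LYP-D3(BJ)/def2-SVP in the gas phase. The first single-point level brings a reaction energy that comes to -29.9 kcal/mol in electronic energy between the reactant and the product, each at its lowest located minimum at M06-2X/def2-TZVP//B3LYP-D3(BJ)/def2-SVP in the gas phase. The second one brings a reaction energy that comes to -27.5 kcal/mol in electronic energy between the reactant and the product, each at its lowest located minimum at PBE0-D3(BJ)/def2-SVP//B3LYP-D3(BJ)/def2-SVP in the gas phase.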